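The bonds to be made in `Cl[c:3]1o[cH:9][cH:7][cH:6]1.c1coc(C[CH:5]=[O:8])c1>>Cl[C@:3]12O[C@H:9]([CH:7]=[CH:6]1)[O:8][C@H:5]2Cc1ccco1` are two, C3-C5 and C9-O8, and none is drawn as broken outright. What has to be known about each partner before anything else is asked? In `Cl[c:3]1[cH:6][cH:7][cH:9]o1`, C3 carries the chlorine, and the ring oxygen joins C3 to C9, the two carbons that take up the new bonds. In `[O:8]=[CH:5]Cc1ccco1`, C5 is the aldehyde carbon and O8 is its oxygen. Each molecule therefore supplies one atom to each new bond: C3 pairs with C5, and C9 pairs with O8.

What must happen to the remaining bonds in the drawing? C5-O8 drops to a single bond. C3-C6 drops to a single bond, C7-C9 drops to a single bond, and C6-C7 rises to a double bond. The product `Cl[C@:3]12[CH:6]=[CH:7][C@H:9]([O:8][C@H:5]1Cc1ccco1)O2` can be checked against this account: chlorine stays on C3, and the ring oxygen still joins C3 to C9. Going round C3, C6, C7, C9, O8 and C5 gives the ring of six atoms that the reacting atoms form at the transition state, in all four members.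

Then what differs from one member to the next? The chlorinated ring stays the same throughout. Every aldehyde partner has a methylene carbon on C5, and the group on that methylene carbon is what varies. The varied group therefore stands outside the ring of reacting atoms, one carbon away from C5. The 2-furyl member has been drawn above, and it brings a second five-membered ring with an oxygen in it. The difluoromethyl member has `O=CCC(F)F`, the fluoro member has `O=CCF`, and the methoxycarbonyloxy member has `COC(=O)OCC=O`.

The drawings sort these four into two pairs. In the 2-furyl and difluoromethyl members, the methylene carbon is bonded to a further carbon. In the fluoro member it is bonded to fluorine, and in the methoxycarbonyloxy member to oxygen, so this second pair is linked through a heteroatom. Two questions are open at this stage. Do the four barriers differ at all, and does any other quantity change from member to member along with them?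

How high is the climb, and measured from where? The setting, unless another is named: electronic energy, ωB97M-V/def2-TZVP//B3LYP-D3(BJ)/def2-SVP, the gas phase, with a barrier measured from the separated molecules. Each member's transition state is the exo one; the endo paths are not compared here. Take the pair linked through carbon: the barrier in electronic energy above the separated molecules at ωB97M-V/def2-TZVP//B3LYP-D3(BJ)/def2-SVP in the gas phase for the 2-furyl member, 24.1 kcal/mol, is higher than that for the difluoromethyl member, 22.7 kcal/mol. Now the pair linked through a heteroatom: the barrier in electronic energy above the separated molecules at ωB97M-V/def2-TZVP//B3LYP-D3(BJ)/def2-SVP in the gas phase for the fluoro member, 23.3 kcal/mol, and that for the methoxycarbonyloxy member, 24.1 kcal/mol, are about the same. How wide is the whole spread? The series covers a range of 1.4 kcal/mol between the lowest and the highest value of the barrier in electronic energy above the separated molecules at ωB97M-V/def2-TZVP//B3LYP-D3(BJ)/def2-SVP in the gas phase in the series.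

Four barriers remain four bare numbers until a second quantity stands beside them, and a careful reader takes such quantities one at a time. What is the energy difference between the two sides of the reaction, for each partner? The calculation gives a reaction energy of -1.9 kcal/mol in electronic energy between the separate, relaxed molecules of the two sides at ωB97M-V/def2-TZVP//B3LYP-D3(BJ)/def2-SVP in the gas phase for the 2-furyl member. Beside it stands a reaction energy of -3.5 kcal/mol in electronic energy between the separate, relaxed molecules of the two sides at ωB97M-V/def2-TZVP//B3LYP-D3(BJ)/def2-SVP in the gas phase for the difluoromethyl member. The heteroatom pair comes next, with a reaction energy of -2.7 kcal/mol in electronic energy between the separate, relaxed molecules of the two sides at ωB97M-V/def2-TZVP//B3LYP-D3(BJ)/def2-SVP in the gas phase for the fluoro member. The remaining member shows a reaction energy of -1.8 kcal/mol in electronic energy between the separate, relaxed molecules of the two sides at ωB97M-V/def2-TZVP//B3LYP-D3(BJ)/def2-SVP in the gas phase for the methoxycarbonyloxy member.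

Energies say nothing directly about the geometry of the saddle point, so the geometry has to be asked for separately. What separates C3 from C5, and C9 from O8, at that point? The optimised structures have lengths of 1.93 Å for C3-C5 and 1.98 Å for C9-O8 at the transition state of the 2-furyl member, and lengths of 1.93 Å for C3-C5 and 2.00 Å for C9-O8 at the transition state of the difluoromethyl member. In the pair with a heteroatom on the methylene carbon, the calculation finds lengths of 1.93 Å for C3-C5 and 1.99 Å for C9-O8 at the transition state of the fluoro member, and lengths of 1.94 Å for C3-C5 and 1.98 Å for C9-O8 at the transition state of the methoxycarbonyloxy member.

A distance is one measure of a forming bond, and bond order is another, which needs a definition of its own. By bond order is meant the Wiberg bond order in the IAO basis, at B3LYP-D3(BJ)/def2-SVP. How far has each new bond come on the way to the product? The answer has to be read member by member, in the order used so far. C3-C5 has covered 58% of the way to its product bond order at the transition state of the 2-furyl member, and C9-O8 has covered 41% of the way to its product bond order. The difluoromethyl partner is the second to read. C3-C5 has covered 58% of the way to its product bond order at the transition state of the difluoromethyl member, and C9-O8 has covered 40% of the way to its product bond order. The fluoro partner is the third. C3-C5 has covered 58% of the way to its product bond order at the transition state of the fluoro member, and C9-O8 has covered 41% of the way to its product bond order. The methoxycarbonyloxy partner remains. C3-C5 has covered 58% of the way to its product bond order at the transition state of the methoxycarbonyloxy member, and C9-O8 has covered 42% of the way to its product bond order. One thing is still to be asked: where on the path between reactants and product does the saddle point lie? The transition state is central in all four members.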